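`O=[c:2]1[o:3][c:4](-c2ccc(Cl)cc2)[n:1][s:6]1>>O=[C:2]=[O:3].Clc1ccc([C:4]#[N+:1][S-:6])cc1`

`O=[c:2]1[o:3][c:4](-c2ncco2)[n:1][s:6]1>>O=[C:2]=[O:3].c1coc([C:4]#[N+:1][S-:6])n1`

Taken from left to right as drawn, the one reaction is a loss of carbon dioxide from a 1,3,4-oxathiazol-2-one to a nitrile sulfide and so is the other.

Same in both, the 4-chlorophenyl member and the oxazol-2-yl member: the left-hand side is one molecule, a five-membered ring with a carbonyl oxygen on it. Reading round that ring: C2, O3, C4, N1, S6, and back to C2. The carbonyl oxygen hangs on C2. The right-hand side is two molecules. One is carbon dioxide, made of C2, O3 and the carbonyl oxygen. The other is the nitrile sulfide, an open chain running C4, N1, S6, drawn with a formal plus on N1 and a formal minus on S6.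

Two ring bonds are gone on the right-hand side: C4-O3 breaks and S6-C2 breaks. No pair of atoms gets bonded on the right that was unbonded on the left. What the right-hand side has instead is extra bond order between atoms already joined: C2-O3 rises to a double bond, and C4-N1, a double bond in the ring, is drawn triple in the chain.

The one changed group is the substituent on C4: 4-chlorophenyl in one member, oxazol-2-yl in the other. On both sides of both reactions it is bonded directly to C4, so it sits on an atom whose bonds change. In the 4-chlorophenyl group, the chlorine is on the ring carbon opposite the one attached to C4. The oxazol-2-yl group is attached through its ring carbon between oxygen and nitrogen.

Reactants and products keep the structures optimised at B3LYP-D3(BJ)/def2-SVP, where their harmonic frequencies are computed as well; a difference of 1.0 kcal/mol or less is too close to call; above that, the lower reaction energy is the more negative or less positive one; both reaction energies are defined alike: the difference between the separate, relaxed molecules of the two sides, with the left-hand side subtracted; neither the level nor the medium changes: each number is a reaction energy at B3LYP-D3(BJ)/def2-SVP in the gas phase; in the free energies the temperature is 298.15 K and each molecule is an ideal gas at 1 atm; two product molecules have more free motion than the one reactant had, and only the free energy counts that gain of entropy.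

In electronic energy, 14.8 kcal/mol is computed as the reaction energy of the 4-chlorophenyl member, 12.8 kcal/mol as that of the oxazol-2-yl member: the oxazol-2-yl member is lower in reaction energy by 2.0 kcal/mol.

The 4-chlorophenyl member's reaction energy in free energy amounts to 1.1 kcal/mol, the oxazol-2-yl member's to -0.9 kcal/mol: the oxazol-2-yl member is lower in reaction energy by 2.0 kcal/mol.

The difference, the oxazol-2-yl member's reaction energy less the 4-chlorophenyl member's, is itself a reaction energy: that of a formal exchange, the oxazol-2-yl member's reaction run forwards and the 4-chlorophenyl member's run backwards.

From electronic energy to free energy, -13.7 kcal/mol is the shift of the 4-chlorophenyl member's reaction energy and -13.7 kcal/mol that of the oxazol-2-yl member's: the difference stays at -2.0 kcal/mol, the same to the tenth.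

For this class the count runs over 189 pairs, which draw on 157 reactions: a pair's difference changes by a median of 0.2 kcal/mol, against 14.0 kcal/mol for a reaction energy alone, both as sizes; in eight pairs out of ten the change is 0.5 kcal/mol or less; 50 pairs can be ranked in electronic energy, and in free energy the ranking is unchanged in 43, reversed in none and lost, as too close, in 7; that count includes this pair.

In the case of one more pair from this class, the difference in electronic energy is kept as the estimate in free energy, with 0.5 kcal/mol either way covering eight cases out of ten; in 43 of the 50 ranked pairs the lower member stays the same; one reaction energy alone shifts by 14.0 kcal/mol in the median, at least double the 0.2 kcal/mol of a difference; the accuracy of the harmonic treatment is not what these counts test.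

The rule holds exactly here: the difference is the same to the tenth at both settings; in electronic energy as in free energy, the lower reaction energy belongs to the oxazol-2-yl member.

How often such an estimate holds was counted on some computed cases of the class; for further cases it may hold less often.

With the geometries unchanged, a better level, ωB97M-V/def2-TZVP, gives electronic reaction energies of +22.3 kcal/mol for the 4-chlorophenyl member and +22.3 kcal/mol for the oxazol-2-yl member. By those values the two reaction energies are too close to rank. In free energy, by the same corrections as above, they become +8.6 kcal/mol for the 4-chlorophenyl member and +8.6 kcal/mol for the oxazol-2-yl member, so there the two reaction energies are too close to rank. In free energy the step for the oxazol-2-yl member is therefore uphill, not downhill.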